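`C[BH-:4](C)[O+:3]=[C:1](C)CC1OCCO1`

The boron atom B4 carries two methyl groups and the hydrogen H4, and it bears a formal negative charge. B4 is bonded to O3, which bears a formal positive charge and is joined by a double bond to C1. C1 carries a methyl group and a methylene group. That methylene group leads to a five-membered ring, and the ring carbon bonded to it is also bonded to both ring oxygen atoms. The reaction as drawn is `C[BH-:4](C)[O+:3]=[C:1](C)CC1OCCO1>>C[B:4](C)[O:3][C@H:1](C)CC1OCCO1`. As drawn, from left to right, this step is a hydride shift from boron to carbon in the Lewis adduct of a borane and a carbonyl compound.

The two sides of the drawing can now be compared atom by atom. H4 is bonded to B4 on the left and to C1 on the right: H4-C1 forms and B4-H4 breaks. C1-O3 drops to a single bond. B4 and C1 are both bonded to O3, so the hydrogen travels between two neighbours of one oxygen atom. On the right, B4 keeps its two methyl groups and O3, and the drawing shows no formal charges. C1 there carries four different groups, the former H4, O3, the methyl group and the methylene group, and it is drawn with a defined configuration. The five-membered ring is drawn alike on both sides.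

Energies are given in electronic energy at B3LYP-D3(BJ)/def2-SVP in the gas phase, unless something else is named, and a barrier is counted from the minimum at the reactant end of the path. By bond order is meant the Wiberg bond order in the IAO basis. The atom to follow along the path is H4, with its distances to C1 and to B4. In the calculation, at 2% of the stretch of the path in which the bonds change the electronic energy at B3LYP-D3(BJ)/def2-SVP in the gas phase is 12.6 kcal/mol above the minimum at the reactant end of the path, with H4-C1 at 2.11 Å (bond order 0.04), B4-H4 at 1.24 Å (0.88).

Where does the transition state lie? The transition state comes at 15% of the stretch of the path in which the bonds change. How high is the barrier? The calculation gives a barrier in electronic energy above the minimum at the reactant end of the path at B3LYP-D3(BJ)/def2-SVP in the gas phase that comes to 13.3 kcal/mol. Beside it stands a barrier in electronic energy above the minimum at the reactant end of the path at ωB97M-V/def2-TZVP//B3LYP-D3(BJ)/def2-SVP in the gas phase that comes to 12.1 kcal/mol. How far have H4-C1 and B4-H4 changed at this saddle point? The two forming and breaking bonds have made 12% of their change in bond order at the transition state, on average: by that measure (under 40% early, over 60% late) it is early; where it lies on the way, in per cent of the stretch, is another measure. The path has a single stage.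

How do H4-C1 and B4-H4 stand on the product side of the saddle point? At 98% of the stretch of the path in which the bonds change the electronic energy at B3LYP-D3(BJ)/def2-SVP in the gas phase is 18.8 kcal/mol below the minimum at the reactant end of the path, with H4-C1 at 1.12 Å (bond order 0.87), B4-H4 at 1.97 Å (0.04). At 98% of that stretch the path is not yet at its end: the energy there lies 20.3 kcal/mol above the minimum at the product end of the path. The step has a -39.1 kcal/mol reaction energy in electronic energy between the minima at the two ends of the path at B3LYP-D3(BJ)/def2-SVP in the gas phase.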